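Question: how high is the barrier for the loss of dihydrogen and carbon monoxide from `O=CC(O)C=O`, and what does each level of theory give for it?

Answer. The bonds come first. With labels the reactant is `O=C[CH:8]([OH:4])[CH:7]=[O:6]`. O4-H4 breaks, C7-H7 breaks and C8-C7 breaks, while H4-H7 forms as the one new bond. O4-C8, drawn single in the reactant, rises to a double bond in `O=CC=O`. The atoms C7 and O6 leave as `[H][H]`'s companion `[C-]#[O+]`. The whole step reads `O=C[CH:8]([OH:4])[CH:7]=[O:6]>>[O+:6]#[C-:7].[H][H].O=C[CH:8]=[O:4]`.

At the saddle point five of the six named atoms form a ring: H4, H7, C7, C8 and O4. The sixth atom, O6, lies outside that ring, and the changing bond C7-O6 lies outside it with it.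

The saddle point and the minima on both sides of it were optimised at B3LYP-D3(BJ)/def2-SVP in the gas phase; each of the remaining levels is a single point on those structures. What is open? How high does the saddle point lie above the reactant minimum, what does each of the three levels give for that height, and where does the product end of the path lie?

A convention is needed here: what follows is electronic energy at B3LYP-D3(BJ)/def2-SVP in the gas phase wherever nothing else is named, with each barrier counted from the minimum at the reactant end of the path.

For the climb to the saddle point, the barrier in electronic energy above the minimum at the reactant end of the path in the gas phase, always with the saddle point and the minima on both sides as optimised at B3LYP-D3(BJ)/def2-SVP, comes to 65.7 kcal/mol at B3LYP-D3(BJ)/def2-SVP, 66.7 kcal/mol at B3LYP/def2-SVP and 70.4 kcal/mol at ωB97M-V/def2-TZVP.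

The reaction energies come next, in the same order of levels. At the geometry's own level the calculation finds a 37.0 kcal/mol reaction energy in electronic energy between the minima at the two ends of the path at B3LYP-D3(BJ)/def2-SVP in the gas phase. With the dispersion term left off, the result is a 35.9 kcal/mol reaction energy in electronic energy between the minima at the two ends of the path at B3LYP/def2-SVP//B3LYP-D3(BJ)/def2-SVP in the gas phase. The third level yields a 34.2 kcal/mol reaction energy in electronic energy between the minima at the two ends of the path at ωB97M-V/def2-TZVP//B3LYP-D3(BJ)/def2-SVP in the gas phase.

Now the shifts of the barrier against the geometry's own level. In electronic energy in the gas phase, the change from B3LYP-D3(BJ)/def2-SVP to B3LYP/def2-SVP//B3LYP-D3(BJ)/def2-SVP moves the barrier, counted from the minimum at the reactant end of the path, by 1.0 kcal/mol, which counts as about the same. In electronic energy in the gas phase, the change from B3LYP-D3(BJ)/def2-SVP to ωB97M-V/def2-TZVP//B3LYP-D3(BJ)/def2-SVP raises the barrier, counted from the minimum at the reactant end of the path, by 4.7 kcal/mol.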